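What transition state stands between the two sides of `C[N:7]=[N+:9]=[N-:6].CC[N:3]=[C:1]=[S:5]>>CC/[N:3]=[c:1]1/[n:7](C)[n:9][n:6][s:5]1`, and how high does it lie?

The step drawn here, read from left to right, is a 1,3-dipolar cycloaddition of an organic azide to an isothiocyanate. This way round at the carbon-sulfur double bond is one of several ways in which these two partners could add: at either double bond of the isothiocyanate group, and either way round at each; calculation alone does not settle which way such partners take in an experiment. Partner A is `C[N:7]=[N+:9]=[N-:6]`, which bears N6, N7 and N9, and partner B is `CC[N:3]=[C:1]=[S:5]`, which bears C1, N3 and S5.

In partner A, N9 stands in the middle of the chain of three nitrogens, N7 carries the methyl group and N6 is the bare end. In partner B, C1 stands between N3, which carries the ethyl group, and S5, and it is joined to each of them by a double bond. Two bonds form, N7-C1 and N6-S5, and these close the ring of the product. The product holds a five-membered ring. N3 stays outside that ring, on a double bond to C1, and C1-S5 drops to a single bond, as does N7-N9.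

How long are the two new bonds at the saddle point? The optimised structure has a single imaginary frequency of 350i cm-1 and 1.91 Å for N7-C1 and 2.77 Å for N6-S5 at the transition state. The path ends with N7-C1 at 1.40 Å at the product end of the path and N6-S5 at 1.77 Å.

How far has each of the two come? The bond orders are of Wiberg's kind, in the IAO basis and the charges are IAO charges, at B3LYP-D3(BJ)/def2-SVP. On that measure, the bond order of N7-C1 at the transition state, 0.41, is larger than that of N6-S5, 0.19. For the two bonds at C1 inside partner B, the calculation has a bond order of 1.57 for C1-S5 at the transition state and a bond order of 1.88 for N3-C1. Counted along the path, N7-C1 stands at 38% of its change in bond order and N6-S5 stands at 19% of its change in bond order. On average the two forming bonds stand at 29% of their change in bond order, and the transition state is early. The path runs in one stage, with a synchronicity of 0.67 at the transition state.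

Which partner hands charge to the other? Here partner A has given up 0.22 e of charge at the transition state and partner B has taken up 0.22 e of charge at the transition state.

That leaves the height of the saddle point. Energies are given in electronic energy at ωB97M-V/def2-TZVP//B3LYP-D3(BJ)/def2-SVP in the gas phase and a barrier is counted from the separated molecules, unless something else is named. The climb comes out as a barrier that comes to 19.9 kcal/mol above the separated molecules, in electronic energy at ωB97M-V/def2-TZVP//B3LYP-D3(BJ)/def2-SVP in the gas phase.

What does it cost to bend each partner into shape? The electronic distortion energy of partner B at B3LYP-D3(BJ)/def2-SVP in the gas phase, 20.2 kcal/mol, is larger than that of partner A, 9.9 kcal/mol. The 9.9 kcal/mol of electronic energy to distort partner A, the 20.2 kcal/mol of electronic energy to distort partner B and the electronic interaction energy of -13.8 kcal/mol between them add up to the barrier of 16.3 kcal/mol in electronic energy above the separated molecules at B3LYP-D3(BJ)/def2-SVP in the gas phase.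

Where does the step end? It closes with a -21.0 kcal/mol reaction energy between the separate, relaxed molecules of the two sides, in electronic energy at ωB97M-V/def2-TZVP//B3LYP-D3(BJ)/def2-SVP in the gas phase.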